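`C[Si](C)(C)C[CH2:7][CH2:3][O:6][CH:8]=[O:2]`

The labels O2, C7, C3 and O6, together with a hydrogen on C7 that is called H7 here, mark the bonds that have to be made and broken in `C[Si](C)(C)C[CH2:7][CH2:3][O:6][CH:8]=[O:2]>>C[Si](C)(C)C[CH:7]=[CH2:3].[O:6]=[CH:8][OH:2]`. The step drawn here, read from left to right, is an ester pyrolysis (syn elimination of an acid from a carboxylic or carbonic ester).

What are the molecules on the two sides? The reactant `C[Si](C)(C)C[CH2:7][CH2:3][O:6][CH:8]=[O:2]` is a formate ester: O6 links the formyl carbon C8 to a chain of three carbons, namely C3, C7 and a methylene carbon that bears the trimethylsilyl group. The products are allyltrimethylsilane, `C=CC[Si](C)(C)C`, and formic acid, `O=CO`.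

Which bonds are new, and which are gone? On the product side H7-O2 is new, while H7-C7 and C3-O6 are gone. H7 passes from C7 to O2, the carbonyl oxygen of the ester. C7-C3 rises to a double bond, O6-C8 rises to a double bond, and C8-O2 drops to a single bond. The reacting atoms C7, C3, O6, C8, O2 and H7 form a ring of six atoms.

What sits at the reacting atoms? C7 carries a second hydrogen and the methylene carbon with the trimethylsilyl group. C3 carries two hydrogens, and C8 carries one. In formic acid, O6 is the carbonyl oxygen and O2 bears the former H7.

The energies are electronic, in the gas phase; each reaction energy is taken between the separate, relaxed molecules of the two sides; the geometries come from B3LYP-D3(BJ)/def2-SVP and stay the same at both levels. For this step the calculation gives a reaction energy of 19.1 kcal/mol at B3LYP-D3(BJ)/def2-SVP and of 15.8 kcal/mol at ωB97M-V/def2-TZVP: the reaction energy shifts by -3.3 kcal/mol. Within the class, over 220 counted steps, the median shift is -2.0 kcal/mol and eight of ten fall between -3.3 kcal/mol and -0.9 kcal/mol; among those counted, this step lies at the lower end of that span. On a further step of the class, the class's rule gives that step's reaction energy at ωB97M-V/def2-TZVP as the one at B3LYP-D3(BJ)/def2-SVP less 2.0 kcal/mol, give or take 1.3 kcal/mol (how far that span reaches from its median); the margin is on the shift between the two levels alone, not on how accurate either level is. Worked on this step, 19.1 kcal/mol less 2.0 kcal/mol makes 17.1 kcal/mol, where ωB97M-V/def2-TZVP gives 15.8 kcal/mol, 1.3 kcal/mol away, inside the margin.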